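`[RhH2+:6]<-1<-2(<-[OH:8]C)(<-[P:7](CC[P:5]2(C)C)(C)C)<-[CH:2]([O:1]c2cc(cnc2)N2CCNCCC2)=[CH2:3]1`

Next to Rh6 sit a pair of hydrides, one of them H6, and the alkene C2-C3, whose C2 carries O1 and through it a pyridine ring with a diazepane ring attached: `[RhH2+:6]<-1<-2(<-[OH:8]C)(<-[P:7](CC[P:5]2(C)C)(C)C)<-[CH:2]([O:1]c2cc(cnc2)N2CCNCCC2)=[CH2:3]1>>[RhH+:6]<-1(<-[OH:8]C)([C@@H:2]([CH3:3])[O:1]c2cncc(c2)N2CCCNCC2)<-[P:7](CC[P:5]1(C)C)(C)C`

An arrow in the drawing marks a ligand atom that lends electrons to the metal, and arrows from neighbouring carbons stand for one side-on hold. In the starting complex Rh6 bears bis(dimethylphosphino)ethane and methanol. OrbMol v2 (a neural network potential) yielded structures and energies. The whole carries a single positive charge in all, and the counterion was left out. What happens here is a hydride shift from a cationic rhodium dihydride to the end carbon of a bound alkene. C3-H6 forms, and Rh6-H6 and Rh6-C3 pass into an agostic contact. In the end drawing, C2 sits on Rh6 as an alkyl carbon bearing O1 and the methyl group C3. The drawing omits it, but at the end H6 and C3 are still held by Rh6, an agostic contact. The alkene starts lined up with the bond from Rh6 to H6, so no turn is in the barrier.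

The forecaster worked blind: it saw the drawing, the type of step and a note on the start, and no number. The forecaster took Rh6 for an electron-poor trivalent cation under a compact, strongly donating diphosphine, with little reorganisation needed, and it pictured an early, low saddle point where H6 slid across to C3 through a four-centred arrangement. It read the alkene as an electron-rich enol ether in which O1 pushed nucleophilic character onto C3 and left positive character at C2, which stayed on the metal. Hydride delivery to C3 therefore looked somewhat mismatched, it reasoned, though the oxygen next to C2 was thought to steady the new alkyl. The pyridine ring and its remote diazepane ring were judged a mild electron-withdrawing influence on O1, with little direct say in the changing bonds. The product it imagined was a five-coordinate alkyl hydride whose open site was partly filled by an agostic contact from the new methyl group or a weak contact from O1. Gaining a carbon-hydrogen bond and a stronger metal-carbon sigma bond at the cost of the alkene hold and a metal-hydride bond, it concluded, made the step moderately exothermic, though the unsaturation limited the gain, and it pictured Rh6-H6 stretching only modestly at the transition state.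

Okay, now the calculation: energies first, then the lengths. OrbMol v2 was fitted to ωB97M-V/def2-TZVPD, and a small network taught at this level on like steps corrected the electronic energies. Zero-point energy is not part of the electronic energies, while a hydrogen moves in this step. Gas-phase electronic energy is meant, counted from the first minimum. The climb comes to a 4.9 kcal/mol barrier. The path was followed from a single starting conformer. On the barrier the forecaster said 6.0 kcal/mol, which is 1.1 kcal/mol too high. Forms with the ligands rearranged were not computed. The second minimum sits 2.7 kcal/mol below the first. The guess of -7.0 kcal/mol for end minus start proved 4.3 kcal/mol too low.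

On to the atoms along the path, starting with the ones in the moving bonds. Rh6-H6 stands at 1.63 Å in the transition structure, against 1.58 Å in the first minimum and 1.90 Å in the second minimum. For Rh6-H6 in the transition structure the forecast came to 1.70 Å, 0.07 Å too long. Rh6-C3 stands at 2.22 Å in the transition state, against 2.26 Å in the first minimum and 2.35 Å in the second minimum. No length is given for C3-H6 at the saddle point, where the method is less sure. C3-H6 is 1.17 Å in the second minimum. For the alkene itself, C2-C3 goes from 1.37 Å in the first minimum to 1.42 Å at the transition state and to 1.50 Å in the second minimum. Where the new alkyl sits on the metal, at the transition state Rh6-C2 is 2.11 Å, in the second minimum 2.03 Å. On the chelate, Rh6-P7 runs from 2.36 Å through 2.32 Å in the transition structure to 2.22 Å. The other arm tells its own story: Rh6-P5 measures 2.31 Å at the transition state, against 2.26 Å in the first minimum and 2.37 Å in the second minimum. Last in my notes is the methanol arm: at the transition state the contact H8···O1 is 1.8 Å; it is 1.9 Å in the first minimum and 1.8 Å in the second minimum.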